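Look at the two molecules and start with what each reacting atom carries. In `O=[C:2]=[CH:5]F` you have a ketene: C2 is the central carbon, doubly bonded to an unlabelled oxygen on one side and to C5 on the other, and C5 bears one fluorine and one hydrogen. In `CC(C)[CH:3]=[O:1]` you have an aldehyde: C3 bears one hydrogen and an isopropyl group, and it is doubly bonded to O1. Written as one line, the reaction is `O=[C:2]=[CH:5]F.CC(C)[CH:3]=[O:1]>>CC(C)[C@H:3]1[C@H:5](F)[C:2](=O)[O:1]1`. The step drawn here, read from left to right, is a [2+2] cycloaddition of a ketene with a carbonyl compound to a beta-lactone.

Which atoms find new partners? Take C5 of the ketene and C3 of the aldehyde: C5-C3 forms, a new carbon-carbon bond. Now take the central carbon of the ketene and the oxygen of the aldehyde: C2-O1 forms, a new carbon-oxygen bond. Two bonds form, and none breaks outright. And what becomes of the double bonds that these atoms brought along? C5-C2 drops to a single bond, and C3-O1 drops to a single bond. Notice what you leave alone: the double bond from C2 to its unlabelled oxygen stays as drawn, and the fluorine and the isopropyl group stay on the atoms that carried them.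

What is new in `CC(C)[C@@H:3]1[O:1][C:2](=O)[C@H:5]1F`? A four-membered ring of O1, C2, C5 and C3, in which C2 now bears O1 beside its carbonyl oxygen. C3 and C5 are now stereocentres, each drawn with a defined configuration.

Geometries from B3LYP-D3(BJ)/def2-SVP; on them electronic energies in the gas phase, barriers from the separated molecules. +1.4 kcal/mol: by so much this step's barrier moves from B3LYP-D3(BJ)/def2-SVP, 8.0 kcal/mol, to B3LYP-D3(BJ)/def2-TZVP, 9.4 kcal/mol. The 357 steps of its class computed alike show +3.0 kcal/mol in the median for that change, eight of ten between +2.2 kcal/mol and +4.1 kcal/mol: this step lies under the lower end of that span. In eight of ten or more of these steps the class's median, added to the barrier at B3LYP-D3(BJ)/def2-SVP, gave the barrier at B3LYP-D3(BJ)/def2-TZVP to within 1.1 kcal/mol: on a next step of the class computed alike allow for that much. Held against this step: the sum, 11.0 kcal/mol, lies 1.6 kcal/mol from the barrier at B3LYP-D3(BJ)/def2-TZVP, 9.4 kcal/mol: outside the allowance.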